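Which groups sit on or next to the reacting atoms in `[F:4][C:9][F:7].COc1ccc(C(C)(C)[C:3]#[CH:5])cc1>>COc1ccc(C(C)(C)[C:3]2=[CH:5][C@:9]2([F:4])[F:7])cc1`?

As drawn, from left to right, this step is an addition of a singlet carbene to an alkyne (a cyclopropene forms).

One molecule is a single carbon, C9, that carries two fluorine atoms, F4 and F7, and nothing else: no hydrogen and no third group. The other molecule is a terminal alkyne, with C3 and C5 joined by the triple bond.

How do the two alkyne carbons differ? C5 stands at the end of the chain and bears one hydrogen. C3 bears a quaternary carbon, which has no hydrogen and holds two methyl groups and a benzene ring. That ring carries a methoxy group para to the quaternary carbon. Neither alkyne carbon bears a fluorine atom, and the two methyl groups, the benzene ring and the methoxy group stand outside the list of bonds that change.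

Which bonds change as drawn? Both new bonds reach C9 from the alkyne: C9-C5 forms, and C9-C3 forms. Two bonds form, and none breaks. C5-C3, triple in the alkyne, is a double bond in the product.

What is new in the product? A three-membered ring now joins C3, C5 and C9, and its double bond lies between C3 and C5. C9 bears F4, F7, C3 and C5, four neighbours in place of two. C5 still bears its hydrogen, and C3 its quaternary carbon.

Barriers from the separated molecules, in electronic energy, in the gas phase, on geometries optimised at B3LYP-D3(BJ)/def2-SVP.

This step's barrier reads 10.4 kcal/mol at M06-2X/def2-TZVP and 12.3 kcal/mol at ωB97M-V/def2-TZVP, a move by +1.9 kcal/mol. Over 35 steps of the class, computed alike, that change has a median of +1.6 kcal/mol; its middle eight tenths run from +1.0 kcal/mol to +1.9 kcal/mol: this step lies at the upper edge of that span. In eight of ten or more of these steps the class's median, added to the barrier at M06-2X/def2-TZVP, gave the barrier at ωB97M-V/def2-TZVP to within 0.6 kcal/mol: on a next step of the class computed alike allow for that much. This step's own sum, 12.0 kcal/mol, misses its barrier at ωB97M-V/def2-TZVP by 0.3 kcal/mol: within the allowance; taken as it is, the barrier at M06-2X/def2-TZVP misses that at ωB97M-V/def2-TZVP by 1.9 kcal/mol; this step is itself among the 35 steps counted.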